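`C/[N+:4]([CH2-:8])=[CH:9]\c1ccc(F)cc1.Br[C:2]#[CH:1]>>C[N:4]1[CH2:8][CH:1]=[C:2](Br)[C@H:9]1c1ccc(F)cc1`

`C/[N+:4]([CH2-:8])=[CH:9]\c1ccc(F)cc1.CS[C:2]#[CH:1]>>CS[C:2]1=[CH:1][CH2:8][N:4](C)[C@@H:9]1c1ccc(F)cc1`

The pair shown is made of two reactions of a single class: from left to right as drawn, a 1,3-dipolar cycloaddition of an azomethine ylide to an alkyne each time.

In the bromo member and the methylthio member alike, the left-hand side holds an azomethine ylide: N4 carries a formal positive charge, a methyl group and a double bond to C9, which bears a hydrogen and a phenyl ring with fluorine in the para position, and N4 is singly bonded to C8, a methylene end with a formal negative charge. The other molecule on the left-hand side is an alkyne, with a hydrogen on C1 and a triple bond C2-C1. The right-hand side of each member is one neutral molecule with a five-membered ring of N4, C8, C1, C2 and C9. That ring has two bonds absent from the left-hand side: C9-C2 forms, and C8-C1 forms. C9-N4 drops to a single bond. C2-C1 is a double bond on the right-hand side, the one double bond of the ring. No pair of atoms bonded on the left-hand side is parted on the right-hand side, and both formal charges are gone. The one group changed is the group on C2: a bromine atom in the bromo member, and a methylthio group, joined through sulfur, in the methylthio member. On the left-hand side this group sits on the alkyne carbon C2, directly on an atom whose bonds change. On the right-hand side it sits on that same atom, now a ring carbon of the double bond, bonded to C9 and C1.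

What is compared throughout is the reaction energy at B3LYP-D3(BJ)/def2-SVP in the gas phase; a reaction energy is, for both members, the difference between the separate, relaxed molecules of the two sides, left-hand side subtracted from right-hand side; neither kind of energy has structures of its own: structures and harmonic frequencies are those of B3LYP-D3(BJ)/def2-SVP; reaction energies are ranked with their signs, the more negative being the lower, and not ranked at 1.0 kcal/mol or less apart; in the free energies the temperature is 298.15 K and each molecule is an ideal gas at 1 atm; both reactions join two molecules into one; the entropy lost with the free motion of two molecules enters only the free energy, with a plus sign.

Taken in electronic energy, the reaction energy is -92.0 kcal/mol in the bromo member's case and -85.7 kcal/mol in the methylthio member's; the two differ by 6.3 kcal/mol, with the bromo member the lower.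

The bromo member's reaction energy in free energy amounts to -75.6 kcal/mol, the methylthio member's to -67.5 kcal/mol; the two differ by 8.1 kcal/mol, with the bromo member the lower.

On paper, the methylthio member's reaction forwards and the bromo member's backwards add up to an exchange, whose energy is the methylthio member's reaction energy less the bromo member's.

From electronic energy to free energy, +16.4 kcal/mol is the shift of the bromo member's reaction energy and +18.2 kcal/mol that of the methylthio member's: the difference goes from +6.3 kcal/mol to +8.1 kcal/mol, a change of 1.8 kcal/mol.

From 374 reactions of this class 545 pairs were formed and counted: a pair's difference changes by a median of 0.7 kcal/mol, against 17.7 kcal/mol for a reaction energy alone, both as sizes; in eight pairs out of ten the change is 1.6 kcal/mol or less; a lower member is named in electronic energy in 468 pairs; in free energy that member stays lower in 429, gives way in none, and the call is too close in 39; that count includes this pair.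

If a further pair from the class is to be judged, the difference in free energy can be put equal to the one in electronic energy, a rule that is off by 1.6 kcal/mol or less eight times out of ten; the lower member stays the lower in 429 of 468 pairs that can be ranked; one reaction energy alone shifts by 17.7 kcal/mol in the median, at least double the 0.7 kcal/mol of a difference; the counts compare one setting with the other and give no verdict on the harmonic treatment.

For this pair the rule is off by 1.8 kcal/mol, a miss outside the 1.6 kcal/mol that covers eight pairs in ten; the ranking is the same both times: the bromo member lies lower in electronic energy and in free energy.

How often such an estimate holds was counted on some computed cases of the class; for further cases it may hold less often.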